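In the step `O=S1(=O)Cc2ccccc2[C:2](=[O:7])C1.[MnH:6]<-1<-2(<-[P:3](c3ccccc3)(CC[NH:4]1CC[P:1]2(c1ccccc1)c1ccccc1)c1ccccc1)(<-[C-]#[O+])<-[C-]#[O+]>>[Mn+:6]<-1<-2(<-[C-]#[O+])(<-[C-]#[O+])<-[NH:4](CC[P:1]1(c1ccccc1)c1ccccc1)CC[P:3]2(c1ccccc1)c1ccccc1.O=S1(=O)Cc2ccccc2[C@H:2]([O-:7])C1`, as drawn, C2-H6 forms, and Mn6-H6 breaks. Arrows in the drawing mark ligands that give both electrons of the bond. In the starting complex Mn6 holds two carbon monoxide ligands and an amine pincer with two diphenylphosphino arms. The hydride H6 sits on Mn6, and the amine N4 of the pincer carries H4. In the partner, the carbonyl carbon C2 is bonded to a benzene ring and to a methylene group next to a sulfone, all within one ring. The source of the energies and geometries is a neural network potential, OrbMol v2. The two molecules form one complex at the start. What happens here is the shift of a hydride from a pincer complex of manganese to a carbonyl group, as far as the ion pair. All three points were treated as singlets.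

The forecaster had the structures, the type of step, the method and a remark on the start, and no number. The forecaster reasoned that the amine and the phosphine arms made the metal electron-rich, and that the carbon monoxide ligands, one probably opposite H6, left the hydride labile and quite hydridic. It judged the ketone activated: the aryl ring at C2 took a little from its reactivity, but the sulfone-bearing methylene withdrew electrons strongly and also stabilised the developing alkoxide on O7. It expected H4 to keep a hydrogen bond to O7 throughout, in an outer-sphere approach where that contact largely paid for the charge separation. It reasoned that no proton moved, which left a cationic metal fragment with an open site, held to the alkoxide by the same contact. It judged that separating charge in the gas phase cost energy, but that the tight ion pair and inductive stabilisation kept the step only mildly uphill. It expected a barrier of middling height, with the breaking metal-hydride bond offset by the activated carbonyl and the hydrogen bond. From the uphill step it reasoned that the saddle point lay somewhat late, with Mn6-H6 stretched and C2-H6 still well longer than a finished bond.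

OrbMol v2 imitates ωB97M-V/def2-TZVPD; a small network taught at this level on similar steps corrected the electronic energies. The electronic energies contain no zero-point energy, while a hydrogen moves in this step. The measure is gas-phase electronic energy, from the starting form. The path crosses a saddle point 10.6 kcal/mol above the start. A single conformer and arrangement of the partners was followed, and a lower one may exist. The second minimum sits 5.0 kcal/mol above the first. The ion pair has a barrier that comes to 5.6 kcal/mol for the way back. For the barrier the guess was 11.0 kcal/mol, 0.4 kcal/mol too high. The forecast of 5.0 kcal/mol for the end minus the start met the computed value. At the saddle point C2-H6 reads 1.63 Å, and Mn6-H6 is 1.74 Å at the transition state. The angle Mn6-H6-C2 is 148° at the transition state. The forecast of 1.60 Å for C2-H6 at the saddle point lay 0.03 Å too short. On Mn6-H6 at the transition state the forecaster gave 1.77 Å, which is 0.03 Å too long. O7···H4 measures 1.76 Å at the saddle point, and N4-H4 comes to 1.03 Å at the saddle. O7-C2 comes to 1.25 Å at the saddle. Mn6-N4 is 2.14 Å at the saddle, and Mn6-P3 comes to 2.26 Å at the transition state. Mn6-P1 is 2.28 Å at the transition state. The step ends at an ion pair, in which O7 is held by H4 on N4. At the end H6 still bridges to Mn6, although the drawing gives no bond. No bond lengths are given for the start and the end, as too few were checked.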